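`CC[CH2:9]/[C:11](C(F)(F)F)=[CH:8]\[CH:4]=[CH:6]/[CH:5]=[CH2:10]`

A trifluoromethyl group sits on C11 and an ethyl group on C9 in the reaction `CC[CH2:9]/[C:11](C(F)(F)F)=[CH:8]\[CH:4]=[CH:6]/[CH:5]=[CH2:10]>>CC/[CH:9]=[C:11](C(F)(F)F)/[CH:8]=[CH:4]\[CH:6]=[CH:5]/[CH3:10]`. The step drawn here, read from left to right, is a [1,7]-sigmatropic hydrogen shift. The reactant is an open chain, a conjugated triene whose three double bonds are C11-C8, C4-C6 and C5-C10. Besides C8, C11 carries two groups: the trifluoromethyl group and C9, the methylene carbon by which a propyl chain is attached. C9 is a saturated carbon bearing two hydrogens, H9 among them, and the ethyl group. C8, C4, C6 and C5 each carry one hydrogen and no other substituent, and C10 is a methylene end with two hydrogens. The central double bond, C4-C6, is drawn cis, with C8 and C5 on the same side. The carbons run in the sequence C9, C11, C8, C4, C6, C5, C10, and the two reacting ends of this seven-carbon path are C9 and C10. The H9-C9 bond breaks and the H9-C10 bond forms. Along the chain, each of C9-C11, C8-C4 and C6-C5 rises to a double bond, and each of C11-C8, C4-C6 and C5-C10 drops to a single bond. The product is again an open-chain triene. In it, C9 bears the ethyl group, one hydrogen and a double bond to C11, which still bears the trifluoromethyl group, and C10 is now a methyl carbon carrying the former H9. The new double bond at C9 is drawn with the ethyl group trans to C8, and the new double bonds C8-C4 and C6-C5 are drawn cis. On geometries from B3LYP-D3(BJ)/def2-SVP throughout: electronic energies in the gas phase, with barriers from the reactant at its lowest located minimum. This step's barrier reads 22.8 kcal/mol at B3LYP-D3(BJ)/def2-SVP and 25.6 kcal/mol at B3LYP-D3(BJ)/def2-TZVP, a move by +2.8 kcal/mol. For that change the class's median is +2.2 kcal/mol over 210 steps computed alike; eight of ten lie between +1.7 kcal/mol and +2.8 kcal/mol; this step lies at the upper edge of that span. What to allow for on a next step of this class computed alike: 0.6 kcal/mol around the barrier at B3LYP-D3(BJ)/def2-SVP with the class's median added, as in eight of ten or more of these steps. For this step too the sum came within the allowance: 25.0 kcal/mol, 0.6 kcal/mol from its barrier at B3LYP-D3(BJ)/def2-TZVP; without the median added the miss is 2.8 kcal/mol; this step is one of the 210 steps counted.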